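`Br[C:7]([CH:1]=[CH2:4])=[CH2:6].C[C:5]1=[CH:3]CCC1=O`

Student: When the methyl group on C5 is swapped for a bromo group, what changes at the transition state?

Tutor: Let us begin with the drawings, before any energy. The diene `[CH2:4]=[CH:1][C:7](=[CH2:6])Br`, with its bromine atom on C7, is the same in both reactions. It meets a five-membered ring ketone, `C[C:5]1=[CH:3]CCC1=O` in the methyl member and `O=C1CC[CH:3]=[C:5]1Br` in the bromo member. Two new bonds form, C4-C5 and C6-C3. C5-C3, C1-C4 and C6-C7 drop to single bonds, C1-C7 rises to a double bond, and the reacting atoms make a ring of six atoms at the transition state, endo in both members.

Now look at where the change sits. The varied group stands directly on C5, an atom that gains a bond, at one end of the ring's double bond. C3, at the other end, carries a hydrogen in both members. That leaves several open questions. What happens to the barrier? What happens to the new bond at C5, and to the new bond at C3? How evenly do the two of them grow, and where does the step end?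

One convention comes in here: unless something else is named, an energy here is an electronic energy at ωB97M-V/def2-TZVP on geometries from B3LYP-D3(BJ)/def2-SVP in the gas phase, and a barrier is counted from the separated molecules. For the barrier, the calculation says that going from the methyl member to the bromo member lowers the barrier in electronic energy above the separated molecules at ωB97M-V/def2-TZVP//B3LYP-D3(BJ)/def2-SVP in the gas phase by 1.8 kcal/mol, from 20.9 kcal/mol to 19.1 kcal/mol.

Turn now to the transition states, beginning at the atom that carries the group. Here, C4-C5 at the transition state of the bromo member, 2.54 Å, is longer than that bond at the transition state of the methyl member, 2.43 Å. At the opposite end of the ring's double bond, C6-C3 at the transition state of the methyl member, 2.10 Å, is longer than that bond at the transition state of the bromo member, 2.03 Å.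

Which new bond is further along within each member? For that we need a measure, and bond orders are Wiberg bond orders in the IAO basis, at B3LYP-D3(BJ)/def2-SVP. In the computed structures, at the transition state of the methyl member, C4-C5 is less advanced than C6-C3, and C6-C3 is further along than C4-C5 at the transition state of the bromo member.

How far have the two bonds come on average? Here, the mean share of their change in bond order that the two forming bonds have made at the transition state of the methyl member, 36%, and that at the transition state of the bromo member, 36%, are about the same. Placed along the path, the transition state is early in both members.

How evenly do they change? The computed answer is that the synchronicity at the transition state of the bromo member, 0.61, is smaller than that at the transition state of the methyl member, 0.73.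

And where does the step end, once the new ring is closed? On that, the reaction energy in electronic energy between the separate, relaxed molecules of the two sides at ωB97M-V/def2-TZVP//B3LYP-D3(BJ)/def2-SVP in the gas phase for the methyl member, -41.4 kcal/mol, is higher than that for the bromo member, -45.6 kcal/mol.

One question remains for this pair. Does the C6-C3 distance at the transition state go along with the barrier?

In this pair the lower barrier in electronic energy above the separated molecules at ωB97M-V/def2-TZVP//B3LYP-D3(BJ)/def2-SVP in the gas phase goes with the shorter C6-C3 distance at the transition state.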